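Look first at the alkene partner, and take the hydroxymethyl member, `[CH2:2]=[C:7](CO)C(=O)OC`, as your example. Its C7 carries two groups, the ester group and the hydroxymethyl group, while C2 is a plain methylene end with hydrogens alone. The other reacting molecule, `[CH2:1]=[N+:8]=[N-:6]`, is diazomethane in all five members: C1 is its carbon, N8 its central nitrogen with the formal plus charge, and N6 its terminal nitrogen with the formal minus charge.

What happens in every member? Here is the step for your example: `[CH2:1]=[N+:8]=[N-:6].COC(=O)[C:7](CO)=[CH2:2]>>COC(=O)[C@:7]1(CO)[N:6]=[N:8][CH2:1][CH2:2]1`. C1 meets C2, and N6 meets C7. C1-C2 and N6-C7 are the two new bonds, and C1, C2, C7, N6 and N8 make up a ring of five atoms. C2-C7 drops to a single bond, and so does C1-N8. Read the product, `COC(=O)[C@@:7]1(CO)[CH2:2][CH2:1][N:8]=[N:6]1`, around its ring: C7 is bonded to N6, N6 is doubly bonded to N8, N8 is bonded to C1, C1 to C2, and C2 back to C7. The formal charges are gone, and C7 now holds four groups: N6, C2, the ester group and the group that varies.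

Where does the variation sit? Directly on C7, the carbon that receives N6. The ester group stays on C7 throughout, and C2, the end that meets C1, looks the same in all five members. Now sort the members by the atom that joins the varied group to C7. Three of them attach through a carbon: hydroxymethyl, ethyl, `[CH2:2]=[C:7](CC)C(=O)OC`, and methoxymethyl, `[CH2:2]=[C:7](COC)C(=O)OC`. In the hydroxymethyl and methoxymethyl members an oxygen stands one carbon out from C7, and the ethyl group holds carbon and hydrogen alone. The acetoxy member, `C=C(OC(C)=O)C(=O)OC`, attaches through an oxygen, and the methylthio member, `C=C(SC)C(=O)OC`, through a sulfur.

Three questions are open, then. How high is the barrier in each member? What does the reaction energy do from member to member? And what do the bonds look like at the transition state?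

Take the barriers. Unless something else is named, an energy here is an electronic energy at ωB97M-V/def2-TZVP on geometries from B3LYP-D3(BJ)/def2-SVP in the gas phase, and a barrier is counted from the separated molecules. Start with two members from different groups, where the barrier in electronic energy above the separated molecules at ωB97M-V/def2-TZVP//B3LYP-D3(BJ)/def2-SVP in the gas phase for the hydroxymethyl member, 10.2 kcal/mol, and that for the acetoxy member, 9.4 kcal/mol, are about the same. Now set the sulfur member beside the ethyl member: the barrier in electronic energy above the separated molecules at ωB97M-V/def2-TZVP//B3LYP-D3(BJ)/def2-SVP in the gas phase for the methylthio member, 8.3 kcal/mol, is lower than that for the ethyl member, 10.5 kcal/mol. For the methoxymethyl group the calculation finds an 8.9 kcal/mol barrier in electronic energy above the separated molecules at ωB97M-V/def2-TZVP//B3LYP-D3(BJ)/def2-SVP in the gas phase for the methoxymethyl member. The series as a whole covers a range of 2.2 kcal/mol between the lowest and the highest value of the barrier in electronic energy above the separated molecules at ωB97M-V/def2-TZVP//B3LYP-D3(BJ)/def2-SVP in the gas phase in the series.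

Next, the two ends of the step. Set the products against the reactants: in rising order of the reaction energy in electronic energy between the separate, relaxed molecules of the two sides at ωB97M-V/def2-TZVP//B3LYP-D3(BJ)/def2-SVP in the gas phase: the acetoxy member, -39.9 kcal/mol; the hydroxymethyl member, -38.7 kcal/mol, and the methoxymethyl member, -38.1 kcal/mol, and the ethyl member, -38.0 kcal/mol, and the methylthio member, -37.8 kcal/mol, about the same.

Now move to the transition state, and for that you need one convention: bond orders are Wiberg bond orders in the IAO basis, at B3LYP-D3(BJ)/def2-SVP. Where on the path does that point stand? The transition state is early in all five members. Which of the two new bonds has come further? Take the acetoxy member: C1-C2 has made 41% of its change in bond order at the transition state of the acetoxy member, while N6-C7 has made 19% of its change in bond order. Put the same question to the sulfur member, and at the transition state of the methylthio member, C1-C2 is further along than N6-C7. Among the oxygen-bearing carbon groups, at the transition state of the hydroxymethyl member, C1-C2 is further along than N6-C7, and at the transition state of the methoxymethyl member, C1-C2 is further along than N6-C7. For the ethyl group, C1-C2 has made 39% of its change in bond order at the transition state of the ethyl member, and N6-C7 has made 22% of its change in bond order.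

What about the distances at that point? Begin at the methylene end, with the bond that C2 makes: in rising order of the length of C1-C2 at the transition state: the acetoxy member, 2.11 Å, and the methylthio member, 2.11 Å, about the same; the hydroxymethyl member, 2.15 Å, and the methoxymethyl member, 2.15 Å, and the ethyl member, 2.16 Å, about the same. Then turn to the bond that reaches the carbon with the varied group: in rising order of the length of N6-C7 at the transition state: the ethyl member, 2.47 Å, and the hydroxymethyl member, 2.49 Å, and the methoxymethyl member, 2.50 Å, about the same; the acetoxy member, 2.55 Å; the methylthio member, 2.59 Å.

Does the barrier go along with the N6-C7 distance here?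

Among the five members, in every pair that differs in both, the lower barrier in electronic energy above the separated molecules at ωB97M-V/def2-TZVP//B3LYP-D3(BJ)/def2-SVP in the gas phase goes with the longer N6-C7 distance at the transition state; in two further pairs the barrier differs though that distance does not.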